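Let us stand at the reactant end of the path, with the four-membered ring closed and the whole step on the board: `COC(=O)c1ccc([C@H:2]2[CH:5]=[CH:8][O:3]2)cc1>>COC(=O)c1ccc(/[CH:2]=[CH:5]/[CH:8]=[O:3])cc1`. The step drawn here, read from left to right, is a four-electron ring opening of a 2H-oxete.

We read the left side atom by atom. The ring has four members: O3, C2, C5 and C8. C2 carries one hydrogen and a benzene ring, and that benzene ring has a methyl ester group at the opposite position. C5 and C8 each carry one hydrogen and are joined by the ring's double bond. O3 links C8 back to C2, so the ring is closed through oxygen.

On the right side the only ring left is the benzene ring. An open chain runs from it through C2, C5 and C8 to O3, with a double bond between C2 and C5 and another between C8 and O3. The ester group appears unchanged on both sides. Setting the two sides against each other, O3-C2 breaks, O3-C8 rises to a double bond, C5-C2 rises to a double bond, and C8-C5 drops to a single bond. All four of these bonds belong to the old ring.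

What is open at this board? Does the path pass through an intermediate, or does it run from one end to the other in a single stretch? Where does the transition state lie? How long is O3-C2 at that point, and how high is the climb to it? And where along the way does O3-C2 reach the midpoint of its change?

We need our terms straight. What follows is electronic energy at B3LYP-D3(BJ)/def2-SVP in the gas phase wherever nothing else is named, with each barrier counted from the minimum at the reactant end of the path. Alongside that, by bond order is meant the Wiberg bond order in the IAO basis.

We take the shape of the path now. The path runs in one stage.

Next we walk to the top of the climb. The transition state lies at 56% of the stretch of the path in which the bonds change, and judged by how far the bond changes have come, the transition state is central. At this saddle point we look at the distance between the ring oxygen and the carbon bearing the benzene ring, and at the bond order between them: 56% into the stretch of the path in which the bonds change, the electronic energy at B3LYP-D3(BJ)/def2-SVP in the gas phase stands at 17.4 kcal/mol above the minimum at the reactant end of the path; O3-C2 is 1.97 Å long (bond order 0.51).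

The climb to this saddle point comes out as a 17.4 kcal/mol barrier in electronic energy above the minimum at the reactant end of the path at B3LYP-D3(BJ)/def2-SVP in the gas phase. Beside it stands a 21.6 kcal/mol barrier in electronic energy above the minimum at the reactant end of the path at ωB97M-V/def2-TZVP//B3LYP-D3(BJ)/def2-SVP in the gas phase.

Our remaining question concerns the breaking bond itself. O3-C2 reaches half of its change at 57% of the stretch of the path in which the bonds change.

On the other side of the saddle point we read the same two atoms once again: 93% into the stretch of the path in which the bonds change, the electronic energy at B3LYP-D3(BJ)/def2-SVP in the gas phase stands at 6.4 kcal/mol above the minimum at the reactant end of the path; O3-C2 is 2.24 Å long (bond order 0.14). At 93% of that stretch the path is not yet at its end: the energy there lies 39.3 kcal/mol above the minimum at the product end of the path. The calculation gives a reaction energy in electronic energy between the minima at the two ends of the path at B3LYP-D3(BJ)/def2-SVP in the gas phase that comes to -32.9 kcal/mol.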